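How high is the barrier when one aromatic ring swings past another? I start from the drawings, and I have three of them. The step, each time, is a turn around the bond linking two aromatic rings, through the plane. I want numbers for that step, and I take them all from one source. Energies and geometries come from OrbMol v2, a neural network potential. Now I read each structure in turn, atom by atom, and I begin at the axis.

First comes compound P: `CS(=O)(=O)c1cccc(-c2ccc[c:1](-[c:6]3cc(C(F)(F)F)[n:3][n:5]3-[c:8]3[c:4](Cl)ccc[cH:7]3)c2)c1`. Its axis, N5-C8, joins a pyrazole to a benzene ring. The pyrazole also carries a trifluoromethyl group at its far end, and the outermost ring carries a methylsulfonyl group. Around N5-C8 of compound P, N3 is bare, C6 bears an aryl ring, C7 bears a hydrogen and C4 bears a chlorine. I picture the benzene ring swinging through the plane of the pyrazole. In the flat form of compound P C6 lines up with C7, and N3 with C4. Where C6 of compound P passes C7, C1···H7 closes to 2.19 Å at the transition state. The twist of one ring against the other of compound P moves from about 75° through 1° at the transition state to about 75°. The group joined through C1-C6 of compound P turns as well.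

Next is compound Q: `CCN(CC)C(=O)c1c(C)[n:10](-[c:16]2ccc(Cl)cc2)[c:11](-[c:14]2[cH:13]cc(Cl)c[c:15]2[Cl:12])[n:9]1`. Here C14-C11 joins an imidazole to a benzene ring, and C11 sits between both ring nitrogens. The far side of the imidazole holds a methyl group and a diethylamide, and a chlorine ends the ring on N10. Around C14-C11 of compound Q, N10 bears an aryl ring, N9 is bare, C15 bears a chlorine and C13 bears a hydrogen. Then I follow the swing in this drawing. In the flat form of compound Q C15 lines up with N9, and C13 with N10. Where C15 of compound Q passes N9, Cl12···N9 closes to 2.89 Å in the transition state. The twist about C14-C11 of compound Q reads 1° at the transition state, against about 65° in the form it leaves and about 70° in the form it reaches. N10-C16 of compound Q turns as well on the way.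

Last is compound R: `CC(C)(C)c1cc[c:21](-[n:18]2c3ncc(Br)cc3[n:22][c:17]2-[c:23]2[cH:20]ccn[c:24]2N)cc1`. Its axis, C17-C23, joins a fused imidazopyridine to a pyridine ring. The fused system holds a bromine on its pyridine part, and a tert-butyl group ends the ring on N18. Of the four atoms beside the axis of compound R, N22 is bare, N18 bears an aryl ring, C20 bears a hydrogen and C24 bears an amino group. I run the motion once again. Going through the plane brings N18 of compound R past C20 and N22 past C24. On the edge where N18 of compound R faces C20, the closest contact at the saddle point is C21···H20 at 2.28 Å. The twist about C17-C23 of compound R moves from about 35° through 0° at the saddle point to about 35°. A turn about C21-N18 of compound R comes with the motion.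

I now have three axes, each with its own set of neighbours. How do the barriers rank? The potential mimics ωB97M-V with def2-TZVPD. Now I fix my reference point. Gas-phase electronic energy is meant, measured from the first minimum. I read a 13.8 kcal/mol barrier for compound P and a saddle point 7.4 kcal/mol above the start for compound Q. The last number gives a 2.1 kcal/mol barrier for compound R. One starting conformer of each molecule was followed. I check the end of each path too. Counted from the start, the final form of compound P is 1.5 kcal/mol higher. The end minus the start of compound Q is 0.8 kcal/mol, too little to call one the lower. The end of compound R lies at 0.1 kcal/mol against the start, which counts as level. Now I line the three up. Ranked by rising barrier: compound R, compound Q, compound P. I look back at the whole set of drawings. The molecules differ in more than the groups beside the axis. Then I look at the paths themselves. A single way over the top was found per molecule, and more may exist.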